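How high is the barrier of this step, and from where should I count it?

Let us begin with the drawing: `O=C1CC[N+:1](=[CH2:7])[N-:4]1.FC(F)(F)C[C:3]#[CH:2]>>O=C1CC[N:1]2[CH2:7][C:3](CC(F)(F)F)=[CH:2][N:4]12`. In the ring molecule N1 carries the methylene carbon C7 and is bonded to N4. N4 bears the formal negative charge and sits next to the ring carbonyl group. In the alkyne the inner carbon C3 carries the trifluoroethyl group, while C2 is the terminal carbon with its hydrogen. Two new bonds form, C7-C3 and N4-C2. In the same step C7-N1 drops to a single bond and C3-C2 drops to a double bond.

As drawn, from left to right, this step is a 1,3-dipolar cycloaddition of an azomethine imine to an alkyne.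

Before any number, consider what the structures alone suggested. The forecaster reasoned that the trifluoroethyl group would polarise the alkyne only modestly through its methylene spacer, and that the alkyne should otherwise count as unactivated. It expected the transition state to pay for bending the linear alkyne and for partial loss of the delocalisation at N4. The forecaster reasoned that the reaction energy should be strongly negative, with a triple bond and the pi system of the dipole traded for two sigma bonds and a carbon-carbon double bond.

Now to your question. Here the level is ωB97M-V/def2-TZVP//B3LYP-D3(BJ)/def2-SVP in the gas phase, energies are told in electronic energy and a barrier is measured from the separated molecules, save where something else is named. The calculation finds a barrier of 9.2 kcal/mol above the separated molecules, in electronic energy at ωB97M-V/def2-TZVP//B3LYP-D3(BJ)/def2-SVP in the gas phase. Concerning that height, the blind forecast of 16.0 kcal/mol for the barrier in electronic energy above the separated molecules at ωB97M-V/def2-TZVP//B3LYP-D3(BJ)/def2-SVP in the gas phase lies 6.8 kcal/mol over the calculated value.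

Next comes the starting point of the count. The same saddle point also has a barrier of 17.2 kcal/mol above the complex of the two partners, in electronic energy at ωB97M-V/def2-TZVP//B3LYP-D3(BJ)/def2-SVP in the gas phase. The level of the geometries offers its own view of the distance between the two zeros. There, counted from the complex of the two partners the barrier in electronic energy at B3LYP-D3(BJ)/def2-SVP in the gas phase is 10.2 kcal/mol higher than counted from the separated molecules. The depth of the complex is no sharp number here: in a double-zeta basis close partners borrow each other's basis functions, and that lowers both the complex and the transition state by a few kcal/mol against the separated molecules.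

Now keep the geometries and change only the level of the energy. With the saddle point and the minima on both sides kept as optimised at B3LYP-D3(BJ)/def2-SVP, the barrier in electronic energy above the separated molecules in the gas phase comes to 4.4 kcal/mol at B3LYP-D3(BJ)/def2-SVP, 3.0 kcal/mol at PBE0-D3(BJ)/def2-SVP, 6.5 kcal/mol at ωB97X-D/def2-SVP and 9.2 kcal/mol at ωB97M-V/def2-TZVP. Set against the level of the geometries, in electronic energy in the gas phase, the change from B3LYP-D3(BJ)/def2-SVP to PBE0-D3(BJ)/def2-SVP//B3LYP-D3(BJ)/def2-SVP lowers the barrier, counted from the separated molecules, by 1.4 kcal/mol. Likewise, in electronic energy in the gas phase, the change from B3LYP-D3(BJ)/def2-SVP to ωB97X-D/def2-SVP//B3LYP-D3(BJ)/def2-SVP raises the barrier, counted from the separated molecules, by 2.1 kcal/mol.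

That brings us to where the step leads. The path has a reaction energy that comes to -52.3 kcal/mol between the minima at the two ends of the path, in electronic energy at ωB97M-V/def2-TZVP//B3LYP-D3(BJ)/def2-SVP in the gas phase. The geometry level has a reaction energy that comes to -52.8 kcal/mol between the minima at the two ends of the path, in electronic energy at B3LYP-D3(BJ)/def2-SVP in the gas phase. The step has a reaction energy that comes to -60.2 kcal/mol between the separate, relaxed molecules of the two sides, in electronic energy at ωB97M-V/def2-TZVP//B3LYP-D3(BJ)/def2-SVP in the gas phase. The blind forecast of -55.0 kcal/mol for the reaction energy in electronic energy between the separate, relaxed molecules of the two sides at ωB97M-V/def2-TZVP//B3LYP-D3(BJ)/def2-SVP in the gas phase lies 5.2 kcal/mol over the calculated value.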